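`C=C/[CH:1]=[N+:9](/C)[CH2-:8].CO[C:6]#[CH:3]>>C=C[C@H:1]1[N:9](C)[CH2:8][C:6](OC)=[CH:3]1`

`C=C/[CH:1]=[N+:9](/C)[CH2-:8].CS[C:6]#[CH:3]>>C=C[C@H:1]1[N:9](C)[CH2:8][C:6](SC)=[CH:3]1`

Taken from left to right as drawn, the one reaction is a 1,3-dipolar cycloaddition of an azomethine ylide to an alkyne and so is the other.

The single change between the two structures is the group on C6: the methoxy member carries a methoxy group there, the methylthio member a methylthio group. In each member the left-hand side holds two separate molecules. One is the azomethine ylide, in which C1 bears a vinyl group and is double-bonded to N9, N9 bears a methyl group and a formal positive charge, and C8 is a methylene end with a formal negative charge. The other is the alkyne, with a triple bond between C6 and C3, which bears hydrogen. The right-hand side holds one molecule with a five-membered ring of C1, C3, C6, C8 and N9, and neither formal charge remains. In both members two bonds form, C1-C3 and C8-C6, and no drawn bond breaks. C1-N9 drops to a single bond. C3-C6 is triple on the left-hand side and double on the right-hand side. The changed group stands on C6 on each side, attached through its oxygen atom in the methoxy member and through its sulfur atom in the methylthio member. C6 is itself an atom whose bonds change: an alkyne carbon on the left-hand side, and on the right-hand side a ring carbon joined to C8 and double-bonded to C3.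

A reaction energy is, for both members, the difference between the separate, relaxed molecules of the two sides, left-hand side subtracted from right-hand side; a difference of 1.0 kcal/mol or less is too close to call; above that, the lower reaction energy is the more negative or less positive one; structures are not part of the comparison: reactants and products are those of B3LYP-D3(BJ)/def2-SVP, and so are the harmonic frequencies; neither the level nor the medium changes: each number is a reaction energy at B3LYP-D3(BJ)/def2-SVP in the gas phase; zero-point correction means adding, for each molecule, the energy that its harmonic vibrations keep at absolute zero.

Taken in electronic energy, the reaction energy is -87.5 kcal/mol in the methoxy member's case and -80.0 kcal/mol in the methylthio member's; the methoxy member's reaction energy is the lower of the two, by 7.5 kcal/mol.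

In the zero-point-corrected energy the methoxy member shows a reaction energy of -82.2 kcal/mol, the methylthio member one of -74.9 kcal/mol: a difference of 7.3 kcal/mol, and the methoxy member lies lower.

The methylthio member's reaction energy less the methoxy member's equals the energy of an exchange on paper, in which the methylthio member's reaction runs forwards and the methoxy member's backwards.

From electronic energy to the zero-point-corrected energy, +5.3 kcal/mol is the shift of the methoxy member's reaction energy and +5.1 kcal/mol that of the methylthio member's; the difference was +7.5 kcal/mol and becomes +7.3 kcal/mol: a change of 0.2 kcal/mol.

For this class the count runs over 545 pairs, which draw on 374 reactions: this change of the kind of energy shifts a reaction energy by 4.8 kcal/mol and the difference within a pair by 0.3 kcal/mol, median sizes; in eight pairs out of ten the difference changes by at most 0.7 kcal/mol; a lower member can be named in electronic energy in 468 pairs: in the zero-point-corrected energy the same member is lower in 458, the other in none, and the call is too close in 10; this pair is part of that count.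

If a further pair from the class is to be judged, no correction is applied: the difference in electronic energy is taken over in the zero-point-corrected energy, and eight times out of ten that misses by 0.7 kcal/mol or less; of the 468 ranked pairs the ranking survives in 458; one reaction energy alone shifts by 4.8 kcal/mol in the median, at least double the 0.3 kcal/mol of a difference; agreement between the two settings is counted; the accuracy of the harmonic treatment is a separate matter.

This pair's own difference changes by 0.2 kcal/mol between the two settings, within the rule's 0.7 kcal/mol; the methoxy member stays the lower member, in electronic energy and in the zero-point-corrected energy.

How often such an estimate holds was counted on some computed cases of the class; for further cases it may hold less often.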